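`COC(=O)C[N+:9](=[CH2:5])[O-:3].O=C1OC[CH:7]=[CH:2]1`

C5-C2 and O3-C7 are the new bonds to be made in `COC(=O)C[N+:9](=[CH2:5])[O-:3].O=C1OC[CH:7]=[CH:2]1>>COC(=O)C[N:9]1[CH2:5][C@H:2]2C(=O)OC[C@H:7]2[O:3]1`. The step drawn here, read from left to right, is a 1,3-dipolar cycloaddition of a nitrone to an alkene.

What has to be broken? As drawn, no bond breaks outright. C5-N9 drops to a single bond, and C2-C7 drops to a single bond.

What stands at the reacting atoms of the nitrone? N9 carries the formal positive charge and O3 the formal negative charge, and C5 is a methylene end doubly bonded to N9. The third group on N9 is a methylene group bonded to the carbonyl carbon of a methyl ester.

And at the alkene? The second molecule is a five-membered cyclic ester. C2 is bonded to the ring's carbonyl carbon, and C7 to the ring's methylene group, which is bonded to the ring oxygen. C2 and C7 each carry one hydrogen.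

What does the product hold? N9, C5, C2, C7 and O3 make up a new five-membered ring, which shares C2 and C7 with the cyclic ester. Both of these carbons are drawn as stereocentres, and N9 and O3 carry no formal charge.

What shape has the transition state? The reacting atoms form a ring of five atoms there, and it is exo: the rest of the alkene's ring, the ring that holds C2 and C7, points away from N9.

All barriers rest on electronic energies from B3LYP-D3(BJ)/def2-SVP; a barrier is counted from the separated molecules; every structure stays as optimised in the gas phase; a solvent model changes the energy alone. This step's barrier is 5.0 kcal/mol in a conductor-like polarizable continuum model of acetonitrile and 4.7 kcal/mol in the SMD (solvation model based on density) continuum model of acetonitrile: the change of model shifts the barrier by -0.3 kcal/mol. Looking at all 513 counted steps of this class, the median of the shifts is -0.6 kcal/mol, and -1.0 kcal/mol to -0.1 kcal/mol is the span of eight in ten; this step is one of the counted; it lies within that span. Where a further step of this class comes in, the class's rule gives that step's barrier in the SMD model of acetonitrile as the one in the conductor-like model of acetonitrile less 0.6 kcal/mol; the margin that goes with the estimate is 0.5 kcal/mol, the farthest that the span runs from its median; the margin speaks of the shift alone and leaves open whether either model is right; with 0.5 kcal/mol of margin on 0.6 kcal/mol, eight cases of ten share the sign of the shift, while its size runs from -1.0 kcal/mol to -0.1 kcal/mol. Carried out on this step, the rule gives 5.0 kcal/mol less 0.6 kcal/mol, that is 4.4 kcal/mol, while the SMD model of acetonitrile gives 4.7 kcal/mol; the two lie 0.3 kcal/mol apart, inside the margin; the barrier in the conductor-like model of acetonitrile, left as it is, lies just as far from the value computed in the SMD model of acetonitrile, 0.3 kcal/mol.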